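Which bonds have to be made and broken, named by their atom labels, in `[N-:7]=[N+:2]=[O:1].C/[CH:4]=[CH:5]/C1CCC1>>C[C@@H:4]1[N:7]=[N:2][O:1][C@H:5]1C1CCC1`?

The step drawn here, read from left to right, is a 1,3-dipolar cycloaddition of nitrous oxide to an alkene.

Which molecules bring these atoms? `[N-:7]=[N+:2]=[O:1]` is nitrous oxide, a chain of three atoms running N7, N2, O1. As drawn, N2 in the middle carries the formal positive charge and N7 at one end the formal negative charge, while O1 at the other end carries none. `C/[CH:4]=[CH:5]/C1CCC1` is the alkene. Its double bond joins C4 and C5; C4 bears a methyl group and a hydrogen, C5 a cyclobutyl group and a hydrogen, and the two groups stand trans as drawn.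

Which bonds change between them? Two bonds form: O1-C5 and N7-C4. The C5-C4 double bond drops to a single bond, and O1-N2 drops to a single bond as well.

What is new in the product? A five-membered ring closes, and it holds both new bonds. C4 now bears N7 beside its methyl group, and C5 now bears O1 beside its cyclobutyl group. The formal charges of N2 and N7 are gone.

Barriers from the separated molecules, in electronic energy, in the gas phase, on geometries optimised at B3LYP-D3(BJ)/def2-SVP.

27.9 kcal/mol at B3LYP/def2-SVP, 22.3 kcal/mol at B3LYP-D3(BJ)/def2-SVP: this step's barrier moves by -5.6 kcal/mol between the two. Eight of ten of the 284 steps of its class computed alike show a move between -6.5 kcal/mol and -4.7 kcal/mol, with a median of -5.6 kcal/mol: this step lies inside that span. Add the class's median to a barrier at B3LYP/def2-SVP: in eight of ten or more of these steps the sum lay within 0.9 kcal/mol of the barrier at B3LYP-D3(BJ)/def2-SVP; on a next step of the class allow for as much. Taken as it is, this step's barrier at B3LYP/def2-SVP misses the one at B3LYP-D3(BJ)/def2-SVP by 5.6 kcal/mol; once the median is added the distance is 0.0 kcal/mol (the sum: 22.3 kcal/mol): within the allowance. This step belongs to the 284 steps counted.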